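`c1ccc([N-:6][N+:3]#[CH:1])cc1.CC[C:5]#[CH:4]`

I have to make two bonds: C1-C5 and N6-C4. Nothing has to break outright. The whole change is `c1ccc([N-:6][N+:3]#[CH:1])cc1.CC[C:5]#[CH:4]>>CC[c:5]1[cH:1][n:3][n:6](-c2ccccc2)[cH:4]1`. As drawn, from left to right, this step is a 1,3-dipolar cycloaddition of a nitrile imine to an alkyne.

I start with `c1ccc([N-:6][N+:3]#[CH:1])cc1`. C1 carries one hydrogen and is drawn with a triple bond to N3. N3 bears the formal plus charge. N3 is joined by a single bond to N6. N6 bears the formal minus charge and holds the phenyl ring. That gives me a chain of three atoms: C1, N3, N6. Its two ends are C1 and N6.

Now `CC[C:5]#[CH:4]`. C4 is the terminal carbon and keeps its hydrogen. C5 is the inner carbon and holds the ethyl group. C5-C4 is drawn as a triple bond.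

The drawing fixes the pairing. C1 goes onto C5, and N6 goes onto C4. I write down the target: `CC[c:5]1[cH:1][n:3][n:6](-c2ccccc2)[cH:4]1`. The ethyl group stands on C5, the phenyl ring on N6. C1 lies between C5 and N3. C4 lies between C5 and N6. The new ring counts five atoms. Three of them come from the chain and two from the alkyne. The formal charges are gone from the drawing. Every atom of both partners ends up in this one molecule.

Now I walk the path from the reactant end. I fix my terms. Energies are given in electronic energy at B3LYP-D3(BJ)/def2-SVP in the gas phase and a barrier is counted from the complex of the two partners, unless something else is named. By bond order is meant the Wiberg bond order in the IAO basis.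

I look at C1-C5 and N6-C4, the two bonds I have to make. Once 3% of the stretch of the path in which the bonds change lies behind, the electronic energy at B3LYP-D3(BJ)/def2-SVP in the gas phase has come to 9.5 kcal/mol above the complex of the two partners; C1-C5 measures 2.58 Å (bond order 0.08), N6-C4 measures 2.62 Å (0.07).

Where does the transition state lie? 20% of the stretch of the path in which the bonds change lies before the transition state.

How high does it stand? The computed climb comes to a 12.2 kcal/mol barrier above the complex of the two partners, in electronic energy at B3LYP-D3(BJ)/def2-SVP in the gas phase. Beside it stands a 14.2 kcal/mol barrier above the complex of the two partners, in electronic energy at ωB97M-V/def2-TZVP//B3LYP-D3(BJ)/def2-SVP in the gas phase.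

How far have C1-C5 and N6-C4 come there in bond order? At the transition state the two forming bonds stand, on average, at 16% of their change in bond order; under 40% counts as early and over 60% as late, so it is early; the per cent of the stretch measures something else, the place on the way.

The path has a single stage. I go on along the path and turn again to C1-C5 and N6-C4. Once 76% of the stretch of the path in which the bonds change lies behind, the electronic energy at B3LYP-D3(BJ)/def2-SVP in the gas phase has come to 44.1 kcal/mol below the complex of the two partners; C1-C5 measures 1.48 Å (bond order 1.11), N6-C4 measures 1.85 Å (0.88).

The point at 76% of that stretch is not the path's end: its energy stands 56.5 kcal/mol above the minimum at the product end of the path. The calculation gives a reaction energy of -100.6 kcal/mol between the minima at the two ends of the path, in electronic energy at B3LYP-D3(BJ)/def2-SVP in the gas phase.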